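Let us take the bonds in turn, and you can check each on the labelled reaction `[H]/N=[C:6](/N)[O:9]C[CH:3]=[O:1]>>[H]/N=[C:6](/N)[O:1][CH:3]1C[O:9]1`. C3-O9 forms. C6-O1 forms. C6-O9 breaks. C3-O1, drawn double in the aldehyde, drops to a single bond.

What does that do to the molecule? In `[H]/N=[C:6](/N)[O:9]C[CH:3]=[O:1]` the oxygen O9 links the amidine carbon C6 to a methylene group, and that methylene carries the aldehyde carbon C3. In `[H]/N=[C:6](/N)[O:1][CH:3]1C[O:9]1` C6 hangs on O1, the former carbonyl oxygen, and O9 has closed a ring of three atoms with C3 and the methylene carbon. So the carbon C6, with its two nitrogens, changes hands from one oxygen to the other, and an epoxide is left where the aldehyde was.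

Which atoms have to meet at the saddle point? C3, O1, C6 and O9: there the reacting atoms form a ring of four atoms.

The saddle point and the minima on both sides of it were optimised at B3LYP-D3(BJ)/def2-SVP in the gas phase. The other levels are single points on those structures. Two questions are open for you. What does the dispersion term do to the barrier? And what does the step to the other named level do to it?

You need a convention before any energy: unless something else is named, an energy here is an electronic energy at B3LYP-D3(BJ)/def2-SVP in the gas phase, and a barrier is counted from the minimum at the reactant end of the path.

Now the shifts. On the dispersion question, at B3LYP-D3(BJ)/def2-SVP, in electronic energy, the D3(BJ) dispersion term moves the barrier, counted from the minimum at the reactant end of the path, by 0.7 kcal/mol, which counts as about the same. For the remaining level, set against B3LYP-D3(BJ)/def2-SVP, M06-2X/def2-TZVP//B3LYP-D3(BJ)/def2-SVP raises the barrier, counted from the minimum at the reactant end of the path, by 5.3 kcal/mol, both in electronic energy in the gas phase.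

How high is the barrier itself at each of the three? In the calculation, keeping the structures of the saddle point and of the minima on both sides as B3LYP-D3(BJ)/def2-SVP gave them, the barrier in electronic energy above the minimum at the reactant end of the path in the gas phase is 67.1 kcal/mol at B3LYP-D3(BJ)/def2-SVP, 67.8 kcal/mol at B3LYP/def2-SVP and 72.4 kcal/mol at M06-2X/def2-TZVP.

And where does the product minimum lie? The geometry's own level has a reaction energy in electronic energy between the minima at the two ends of the path at B3LYP-D3(BJ)/def2-SVP in the gas phase that comes to 18.8 kcal/mol. Leaving the dispersion term out, you find a reaction energy in electronic energy between the minima at the two ends of the path at B3LYP/def2-SVP//B3LYP-D3(BJ)/def2-SVP in the gas phase that comes to 18.5 kcal/mol. The third level yields a reaction energy in electronic energy between the minima at the two ends of the path at M06-2X/def2-TZVP//B3LYP-D3(BJ)/def2-SVP in the gas phase that comes to 15.0 kcal/mol.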